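Which bonds have to be made here, and which have to give way? The structures say it: `C[N:8]=[N+:7]=[N-:9].C/[CH:5]=[CH:4]\OC(F)(F)F>>C[N:8]1[N:7]=[N:9][C@H:4](OC(F)(F)F)[C@@H:5]1C`. Two bonds form, N8-C5 and N9-C4, and they close a ring of five atoms: N8, N7, N9, C4 and C5. C5-C4 drops to a single bond, and so does N8-N7. The step drawn here, read from left to right, is a 1,3-dipolar cycloaddition of an azide to an alkene.

How high is the barrier to this, and what exactly is being quoted when somebody names one figure for it? Does the figure move when the vibrations of the molecules enter? Does it move with the treatment of low modes, with the standard state, with the method used for the energy?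

A figure needs its terms first: unless something else is named, barriers are counted from the separated molecules and given in electronic energy, in the gas phase, at ωB97M-V/def2-TZVP//B3LYP-D3(BJ)/def2-SVP. The calculation places the saddle point at a barrier of 22.4 kcal/mol above the separated molecules, in electronic energy at ωB97M-V/def2-TZVP//B3LYP-D3(BJ)/def2-SVP in the gas phase.

What about zero-point energy? The same saddle point comes out at a barrier of 23.4 kcal/mol above the separated molecules, in electronic energy with zero-point energy at ωB97M-V/def2-TZVP//B3LYP-D3(BJ)/def2-SVP in the gas phase.

Enthalpy is the next kind to ask about. The enthalpy of activation is the enthalpy of the transition state minus that of the reactants, the heat that has to go in at constant pressure to reach the saddle point. For this step it stands as a barrier of 22.8 kcal/mol above the separated molecules, in enthalpy at ωB97M-V/def2-TZVP//B3LYP-D3(BJ)/def2-SVP in the gas phase. Going from electronic energy to enthalpy at B3LYP-D3(BJ)/def2-SVP in the gas phase moves the barrier, counted from the separated molecules, by 0.4 kcal/mol: the two values count as about the same.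

Free energy comes next, and it has several forms to check one by one. The first of them is a barrier of 35.8 kcal/mol above the separated molecules, in free energy (harmonic, 1 atm) at ωB97M-V/def2-TZVP//B3LYP-D3(BJ)/def2-SVP in the gas phase. Seen from the bare electronic energy, going from electronic energy to free energy (harmonic, 1 atm) at B3LYP-D3(BJ)/def2-SVP in the gas phase raises the barrier, counted from the separated molecules, by 13.4 kcal/mol.

What does the treatment of the low modes do? The calculation answers with a barrier of 36.5 kcal/mol above the separated molecules, in free energy (low modes after Grimme, 1 atm) at ωB97M-V/def2-TZVP//B3LYP-D3(BJ)/def2-SVP in the gas phase. Going from electronic energy to free energy (low modes after Grimme, 1 atm) at B3LYP-D3(BJ)/def2-SVP in the gas phase raises the barrier, counted from the separated molecules, by 14.1 kcal/mol.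

The standard state is still open. With harmonic modes, the saddle point stands at a barrier of 33.9 kcal/mol above the separated molecules, in free energy (harmonic, 1 M) at ωB97M-V/def2-TZVP//B3LYP-D3(BJ)/def2-SVP in the gas phase. Going from electronic energy to free energy (harmonic, 1 M) at B3LYP-D3(BJ)/def2-SVP in the gas phase raises the barrier, counted from the separated molecules, by 11.5 kcal/mol. The remaining form carries both choices, and it comes to a barrier of 34.6 kcal/mol above the separated molecules, in free energy (low modes after Grimme, 1 M) at ωB97M-V/def2-TZVP//B3LYP-D3(BJ)/def2-SVP in the gas phase. Going from electronic energy to free energy (low modes after Grimme, 1 M) at B3LYP-D3(BJ)/def2-SVP in the gas phase raises the barrier, counted from the separated molecules, by 12.2 kcal/mol.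

All of this rests on one set of structures. What happens when those structures stay as they are and the method for the energy is exchanged? Keeping the structures of the saddle point and of the minima on both sides as B3LYP-D3(BJ)/def2-SVP gave them, the barrier in electronic energy above the separated molecules in the gas phase is 16.5 kcal/mol at B3LYP-D3(BJ)/def2-SVP, 20.6 kcal/mol at B3LYP-D3(BJ)/def2-TZVP, 19.4 kcal/mol at M06-2X/6-31G(d), 24.7 kcal/mol at M06-2X/def2-TZVP and 22.4 kcal/mol at ωB97M-V/def2-TZVP.

Each of these can be held against the level that made the geometry. One comparison stays with the same functional: with B3LYP-D3(BJ)/def2-SVP as the reference, B3LYP-D3(BJ)/def2-TZVP//B3LYP-D3(BJ)/def2-SVP gives a barrier, counted from the separated molecules, that is 4.1 kcal/mol higher, in electronic energy in the gas phase. A second exchanges the functional and the basis set: with B3LYP-D3(BJ)/def2-SVP as the reference, M06-2X/6-31G(d)//B3LYP-D3(BJ)/def2-SVP gives a barrier, counted from the separated molecules, that is 2.9 kcal/mol higher, in electronic energy in the gas phase. A third also exchanges functional and basis set: with B3LYP-D3(BJ)/def2-SVP as the reference, M06-2X/def2-TZVP//B3LYP-D3(BJ)/def2-SVP gives a barrier, counted from the separated molecules, that is 8.2 kcal/mol higher, in electronic energy in the gas phase.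

Where does the step lead, once the ring stands? The step shows a reaction energy that comes to -21.9 kcal/mol between the minima at the two ends of the path, in electronic energy at B3LYP-D3(BJ)/def2-SVP in the gas phase. It also shows a reaction energy that comes to -27.1 kcal/mol between the minima at the two ends of the path, in electronic energy at ωB97M-V/def2-TZVP//B3LYP-D3(BJ)/def2-SVP in the gas phase.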